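Which groups sit on the reacting atoms of this step, `C[Si](C)(C)CCC[S@H+:6][SiH2-:5]>>C[Si](C)(C)CCC[S:6][SiH3:5]`? S6 carries H6, Si5 and a chain of three methylene groups that ends in a trimethylsilyl group, and it bears the formal positive charge. Si5 carries two hydrogens and S6, and it bears the formal negative charge.

The step drawn here, read from left to right, is a shift of a hydrogen from sulfur to silicon in the Lewis adduct of a silylene with a single thiol molecule, the second half of the insertion into the S-H bond, computed in the gas phase.

Which bonds change between the named atoms? H6 passes from S6 to Si5: the S6-H6 bond breaks and the Si5-H6 bond forms.

What does the product hold at these atoms? In `C[Si](C)(C)CCC[S:6][SiH3:5]`, S6 carries the chain and Si5, with no hydrogen and no formal charge. Si5 carries three hydrogens, the former H6 among them, and no formal charge.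

No structure was relaxed in a solvent model: each such model acts on the gas-phase geometries as they are; all barriers rest on electronic energies from B3LYP-D3(BJ)/def2-SVP; a barrier is counted from the reactant at its lowest located minimum. This step has a barrier of 16.2 kcal/mol in the gas phase and one of 20.8 kcal/mol in a conductor-like polarizable continuum model of acetonitrile, and the shift is +4.6 kcal/mol. Across the 141 steps counted in this class, the barrier shifts by a median of +3.7 kcal/mol, in eight of ten steps by +2.8 kcal/mol to +4.6 kcal/mol; this step belongs to those counted and lies at the upper edge of that span. When a further step of the class is taken up, its barrier in the gas phase plus 3.7 kcal/mol stands for the one in the conductor-like model of acetonitrile, plus or minus 0.9 kcal/mol, the farthest that the span runs from its median; the margin speaks of the shift alone and leaves open whether the continuum model is right. Carried out on this step, the rule gives 16.2 kcal/mol plus 3.7 kcal/mol, that is 19.9 kcal/mol; the barrier computed in the conductor-like model of acetonitrile is 20.8 kcal/mol, a distance of 0.9 kcal/mol, inside the margin; with nothing added the gap would be 4.6 kcal/mol.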